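`C[C:8](=O)[NH:2][C@@H:5](O)[CH:3](C)C`

At the reacting atoms of the drawing sit these groups: on C8 a methyl group and a carbonyl oxygen, on N2 one hydrogen, on C5 a hydroxyl group and one hydrogen, on C3 two methyl groups and one hydrogen: `C[C:8](=O)[NH:2][C@@H:5](O)[CH:3](C)C>>[H]/[N:2]=[CH:5]\O.C[C:8](=O)[CH:3](C)C`. This step is classed by the bonds that change in it: a carbon-carbon bond forms, a carbon-carbon bond breaks, a carbon-nitrogen bond breaks and a carbon-nitrogen single bond becomes a double bond; the other members are steps that start from one molecule, taken from two public data sets and computed anew, that share this pattern. The sorting looks at the changing bonds and at which of them share an atom, at nothing beyond in the molecule; the members hold up to 10 non-hydrogen atoms.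

What reacts, and what comes out? The reactant `C[C:8](=O)[NH:2][C@@H:5](O)[CH:3](C)C` is one open-chain molecule, an amide whose nitrogen N2 links the acetyl carbon C8 to the stereocentre C5, and C5 carries the isopropyl carbon C3. Two molecules come out of the step, `[H]/N=C\O` and `CC(=O)C(C)C`.

Which bonds change? C5-C3 breaks and N2-C8 breaks. In the same step C3-C8 forms and C5-N2 rises to a double bond. At the saddle point the reacting atoms C8, N2, C5 and C3 form a ring of four atoms.

What is new in the products? One is a ketone: C8 now bears C3 in place of N2, next to its methyl group and carbonyl oxygen. The other is an imine of a single carbon, in which C5 is a stereocentre no longer.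

Gas phase, electronic energies, barriers from the minimum at the reactant end of the path; the geometries come from B3LYP-D3(BJ)/def2-SVP.

95.5 kcal/mol at M06-2X/def2-TZVP, 95.4 kcal/mol at ωB97M-V/def2-TZVP: this step's barrier moves by -0.1 kcal/mol between the two. Eight of ten of the 162 steps of its class computed alike show a move between -1.4 kcal/mol and +1.0 kcal/mol, with a median of -0.3 kcal/mol: this step lies inside that span. The class's median move is small, -0.3 kcal/mol, so it is the allowance that counts; take the barrier at M06-2X/def2-TZVP of a next step computed alike and add the median of its class; the barrier at ωB97M-V/def2-TZVP should lie within 1.3 kcal/mol of that: in the class itself that held for eight of ten or more of the steps. If nothing is added, this step's barrier at M06-2X/def2-TZVP is 0.1 kcal/mol off the one at ωB97M-V/def2-TZVP; with the median added the sum reads 95.2 kcal/mol and misses by 0.2 kcal/mol: within the allowance; for this one step adding the median widens the miss. The 162 steps counted include this step.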